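What sits on the atoms that react in `FC(F)[C:6]#[N+:5][S-:1].FC(F)(F)/[N:7]=[CH:9]/c1ccccc1>>FC(F)[C:6]1=[N:5][S:1][N:7](C(F)(F)F)[C@@H:9]1c1ccccc1`? C6 carries a difluoromethyl group, C9 a phenyl group and N7 a trifluoromethyl group. S1 bears no group at all.

As drawn, from left to right, this step is a 1,3-dipolar cycloaddition of a nitrile sulfide to an imine. This way round is one of two ways in which these two partners could add; calculation alone does not settle which way such partners take in an experiment.

What are the two molecules on the left? The nitrile sulfide `FC(F)[C:6]#[N+:5][S-:1]` has its three reacting atoms in a row, C6, N5 and S1, with S1 at the open end. N5 bears a formal positive charge and S1 a formal negative one. C6-N5 is drawn as a triple bond. The imine `FC(F)(F)/[N:7]=[CH:9]/c1ccccc1` has N7 and C9 joined by a double bond.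

What stands on the right? There is one molecule, `FC(F)C1=NSN(C(F)(F)F)[C@@H]1c1ccccc1`, and it holds a five-membered ring. That ring is made of one sulfur, two nitrogens and two carbons, and the drawing of this molecule shows no formal charge.

Which bonds are new? Two bonds form. C6-C9 is a new carbon-carbon bond, joining one end of the row to the imine carbon. S1-N7 is a new sulfur-nitrogen bond, joining the other end of the row to the imine nitrogen.

Which bonds are gone? No pair of bonded atoms comes apart as drawn. C6-N5 is drawn as a double bond on the right, and C9-N7 drops to a single bond.

Does the product carry a stereocentre? C9 is one, and the drawing gives a single configuration there.

The class is one in which two molecules become one; energies, geometries and harmonic frequencies alike come from B3LYP-D3(BJ)/def2-SVP, gas phase; a reaction energy here is the product side's energy less the reactant side's, taken between the separate, relaxed molecules of the two sides; each species counts as an ideal gas at 1 atm, 298.15 K. This step's reaction energy is -30.9 kcal/mol in electronic energy and -13.2 kcal/mol in free energy: a correction of +17.7 kcal/mol. Two molecules end as one, so free motion has turned into vibration: the entropy term alone comes to +15.7 kcal/mol; the rest of the correction, +2.0 kcal/mol, is zero-point energy and thermal enthalpy. Leaving the class aside and counting all 22,021 computed steps in which two molecules become one, none larger than 28 non-hydrogen atoms, +18.1 kcal/mol is the median correction, and from +16.1 kcal/mol to +19.7 kcal/mol lie four in five; without a class to go by, the estimate is the electronic reaction energy plus 18.1 kcal/mol, give or take 2.0 kcal/mol. That margin comes from the classes counted, most of them cycloadditions, and does not hold for every class: many steps that join two molecules add only about 15 kcal/mol. Among 69 counted steps of this class the median correction is +17.5 kcal/mol; +15.9 kcal/mol to +18.8 kcal/mol holds four in five; the step told here stands inside that range. The reaction energy in free energy of a further step of this class is estimated by its electronic reaction energy plus 17.5 kcal/mol, the margin being 1.6 kcal/mol, as far as that range reaches from the median; such a margin covers the correction alone and says nothing of how accurate either reaction energy is. The coarser rule, worked on this step, gives -12.8 kcal/mol where the calculation has -13.2 kcal/mol: 0.4 kcal/mol apart, inside the coarser rule's margin of 2.0 kcal/mol. The class's rule on this step: -30.9 kcal/mol plus 17.5 kcal/mol gives -13.4 kcal/mol, 0.2 kcal/mol from the computed -13.2 kcal/mol, inside the class's margin of 1.6 kcal/mol; the nearer estimate is the class's. With the geometries unchanged, a better level, ωB97M-V/def2-TZVP, gives this step an electronic reaction energy of -40.6 kcal/mol.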